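For the bonds to be made and broken, start from the drawing with its labels: `O=[C:7]1[CH:3]=[C:1](c2ccccc2)[C@H:6]1C1CC1>>O=[C:7]=[CH:3]/[C:1](c1ccccc1)=[CH:6]/C1CC1`. The step drawn here, read from left to right, is an electrocyclic ring opening of a cyclobutenone to a vinylketene. The bond to break is C7-C6, the ring bond between the carbonyl carbon and the ring carbon that carries the cyclopropyl group. No bond forms between atoms that are unconnected on the left. What is new on the right lies along the carbon chain: C7-C3 rises to a double bond and C1-C6 rises to a double bond, whereas C3-C1 drops to a single bond. The left side is a four-membered ring of C7, C3, C1 and C6, with the ketone oxygen on C7, a hydrogen on C3, a phenyl group on C1, and a hydrogen and a cyclopropyl group on C6, which is a stereocentre as drawn. The right side is an open chain. C7 is now the central carbon of the ketene, bonded to the oxygen and to C3. The stereocentre at C6 is gone: C6 is an alkene carbon, and its double bond to C1 is drawn with the cyclopropyl group across from C3. A reaction energy is the difference between the reactant and the product, each at its lowest located minimum; the comparison is of electronic energies in the gas phase; one set of geometries, optimised at B3LYP-D3(BJ)/def2-SVP, serves both levels. This step's reaction energy is 0.0 kcal/mol at B3LYP-D3(BJ)/def2-SVP and 1.4 kcal/mol at ωB97M-V/def2-TZVP, a shift of +1.4 kcal/mol. For this class (919 counted steps), the shift has its median at +2.6 kcal/mol; +1.2 kcal/mol to +4.1 kcal/mol holds eight of ten; this step, one of those counted, lies inside that span. For a further step in this class, add 2.6 kcal/mol to its reaction energy at B3LYP-D3(BJ)/def2-SVP to estimate the one at ωB97M-V/def2-TZVP, usually to within 1.5 kcal/mol, as far as that span reaches from the median; such a margin covers the move from one level to the other and says nothing of the error left at the second. Worked on this step, 0.0 kcal/mol plus 2.6 kcal/mol makes 2.6 kcal/mol, where ωB97M-V/def2-TZVP gives 1.4 kcal/mol; the difference, 1.2 kcal/mol, is inside the margin.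

How often such an estimate holds was counted on some computed cases of the class; for further cases it may hold less often.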